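The reactant `C[N+:4]([CH-:3][C:6](F)=[CH2:1])=[CH2:5]` carries a methyl group and a formal positive charge on N4, a methylene end C5 doubly bonded to N4, a formal negative charge on C3, and on C6, next to C3, a fluorine atom and the methylene end C1. The product is `C[N:4]1[CH:3]=[C:6](F)[CH2:1][CH2:5]1`. This product holds a five-membered ring with the nitrogen and the fluorine-bearing carbon among its members. As drawn, from left to right, this step is a 1,5-electrocyclisation of a C-vinyl azomethine ylide. Comparing the two drawings, C1-C5 forms, C3-C6 rises to a double bond, N4-C5 drops to a single bond and C6-C1 drops to a single bond. How high is the barrier of this ring closure? What value does it take in each kind of energy, and from which point on the path is it counted?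

Unless something else is named, an energy here is an electronic energy at ωB97M-V/def2-TZVP on geometries from B3LYP-D3(BJ)/def2-SVP in the gas phase, and a barrier is counted from the reactant at its lowest located minimum. Starting from the bare electronic energy, the calculation finds a barrier of 11.9 kcal/mol in electronic energy above the reactant at its lowest located minimum at ωB97M-V/def2-TZVP//B3LYP-D3(BJ)/def2-SVP in the gas phase. The zero-point term enters next and yields a barrier of 11.8 kcal/mol in electronic energy with zero-point energy above the reactant at its lowest located minimum at ωB97M-V/def2-TZVP//B3LYP-D3(BJ)/def2-SVP in the gas phase. Going from electronic energy to electronic energy with zero-point energy at B3LYP-D3(BJ)/def2-SVP in the gas phase moves the barrier, counted from the reactant at its lowest located minimum, by 0.1 kcal/mol, which counts as about the same. Thermal terms lead on to the enthalpy, where the saddle point carries a barrier of 11.2 kcal/mol in enthalpy above the reactant at its lowest located minimum at ωB97M-V/def2-TZVP//B3LYP-D3(BJ)/def2-SVP in the gas phase. Going from electronic energy to enthalpy at B3LYP-D3(BJ)/def2-SVP in the gas phase moves the barrier, counted from the reactant at its lowest located minimum, by 0.7 kcal/mol, which counts as about the same. In the harmonic treatment, the free energy appears as a barrier of 12.6 kcal/mol in free energy (harmonic, 1 atm) above the reactant at its lowest located minimum at ωB97M-V/def2-TZVP//B3LYP-D3(BJ)/def2-SVP in the gas phase. Going from electronic energy to free energy (harmonic, 1 atm) at B3LYP-D3(BJ)/def2-SVP in the gas phase moves the barrier, counted from the reactant at its lowest located minimum, by 0.7 kcal/mol, which counts as about the same. The low modes then receive their own treatment. With that treatment, the saddle point carries a barrier of 12.4 kcal/mol in free energy (low modes after Grimme, 1 atm) above the reactant at its lowest located minimum at ωB97M-V/def2-TZVP//B3LYP-D3(BJ)/def2-SVP in the gas phase. Going from electronic energy to free energy (low modes after Grimme, 1 atm) at B3LYP-D3(BJ)/def2-SVP in the gas phase moves the barrier, counted from the reactant at its lowest located minimum, by 0.5 kcal/mol, which counts as about the same.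

The standard state of a free energy is the fixed reference pressure or concentration at which each species is taken to be present; for dissolved species it is a concentration. The free energies so far refer to a pressure. On the concentration scale, the harmonic treatment gives a barrier of 12.6 kcal/mol in free energy (harmonic, 1 M) above the reactant at its lowest located minimum at ωB97M-V/def2-TZVP//B3LYP-D3(BJ)/def2-SVP in the gas phase. The low-mode treatment on that scale gives a barrier of 12.4 kcal/mol in free energy (low modes after Grimme, 1 M) above the reactant at its lowest located minimum at ωB97M-V/def2-TZVP//B3LYP-D3(BJ)/def2-SVP in the gas phase.

From where is the count made? So far it has started from the zero named at the outset. The minimum at the reactant end of the path is a starting point of its own. The climb to the saddle point comes out as a barrier of 11.9 kcal/mol in electronic energy above the minimum at the reactant end of the path at ωB97M-V/def2-TZVP//B3LYP-D3(BJ)/def2-SVP in the gas phase.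

What remains is where the step leads. The ring closure has a reaction energy of -31.9 kcal/mol in electronic energy between the minima at the two ends of the path at B3LYP-D3(BJ)/def2-SVP in the gas phase. The same closure shows a reaction energy of -37.9 kcal/mol in electronic energy between the minima at the two ends of the path at ωB97M-V/def2-TZVP//B3LYP-D3(BJ)/def2-SVP in the gas phase.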